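Three of the five reacting atoms carry a group as drawn, and a fourth bears a hydrogen atom: `C[N-:3][N+:8]#[C:6]C(F)(F)F.CO[C:2]#[CH:9]>>CO[c:2]1[c:6](C(F)(F)F)[n:8][n:3](C)[cH:9]1`. The step drawn here, read from left to right, is a 1,3-dipolar cycloaddition of a nitrile imine to an alkyne. In the nitrile imine `C[N-:3][N+:8]#[C:6]C(F)(F)F`, a methyl group sits on N3, which is drawn with a formal negative charge. N3 is joined to N8, which is drawn with a formal positive charge and bears no group of its own; its only neighbours are N3 and C6. N8 and C6 are linked by a triple bond as drawn. C6 carries the trifluoromethyl group: three fluorine atoms stand on the carbon next to C6. In the alkyne `CO[C:2]#[CH:9]`, C2 and C9 are linked by a triple bond as drawn. C2 carries the methoxy group through its oxygen, whose other neighbour is a methyl carbon. C9 is the terminal carbon of the alkyne and bears a single hydrogen atom. Two bonds form between the partners, C6-C2 and N3-C9. Each joins an end of the nitrile imine to an end of the alkyne: C6 bonds to C2, the carbon with the methoxy group, and N3 bonds to C9, the carbon with the hydrogen atom. No bond breaks in the step as drawn. The triple bonds C6-N8 and C2-C9 of the reactants appear in the product `CO[c:2]1[cH:9][n:3](C)[n:8][c:6]1C(F)(F)F` as bonds of a ring, and N8-N3 stands in that ring as well. The formal charges on N3 and N8 are absent from the product as drawn. Reading round the five-membered ring of the product gives C2, C6, N8, N3, C9 and back to C2. The methoxy group and the trifluoromethyl group stand there on neighbouring ring carbons, C2 and C6, and the methyl group on N3 stands next to C9, which keeps its hydrogen atom. N8 lies between C6 and N3 and carries no group. At the saddle point the reacting atoms C2, C6, N8, N3 and C9 form a ring of five atoms, with C6-C2 and N3-C9 as the two bonds in the making. Energies are electronic, at B3LYP-D3(BJ)/def2-SVP in the gas phase, counted from the complex of the two partners; how far a bond has come means the share made of its change in Wiberg bond order between the path's two ends. The step has a barrier of 10.4 kcal/mol and a reaction energy of -114.1 kcal/mol. The saddle point in numbers: C6-C2 2.28 Å (bond order 0.21) and N3-C9 2.56 Å (bond order 0.16). The 149 steps of its class, computed alike, have a median of 15% for how far the two forming bonds have come at the saddle point, and eight of ten lie between 13% and 17%; here it is 15% on the mean: this step lies inside that span. Halved at the median of their reaction energies, -107.9 kcal/mol, these steps show a median of 14% at the saddle points of the more downhill half and of 16% in the other half: 2 points apart, the more downhill half the less far along, but step by step the tie is weak (a correlation of +0.44 between reaction energy and progress; under +0.50): in this class the two halves do not part clearly; this step is of the more downhill half. From class to class: of the 87 classes computed alike, the third whose median reaction energies are the most downhill (-107.9 kcal/mol to -31.5 kcal/mol) has its classes' saddle points at a median of 27%, the middle third 39%, the third at the uphill end (-9.5 kcal/mol to +39.7 kcal/mol) 51%; this step's class, at -107.9 kcal/mol, is of the first third; for related steps textbooks know this direction, the more downhill the earlier the saddle point, as the Hammond postulate. In this step's class the bonds have come within 2 points of the class's median in eight of ten or more of the steps: so much to allow for on a next step of the class.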